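Notes on `C[C:4](=[O:1])[O:8][CH2:5][CH2:7][Se@:6](C)=[O:9]`: one starting molecule, two exits. The chain has two carbons. C5 carries the ester oxygen, and C7 carries the selenium. The selenium also holds a methyl group and a doubly bonded oxygen, O9. On the ester side, O8 links C5 to the carbonyl carbon C4, whose doubly bonded oxygen is O1. The two hydrogens to watch are H5 on C5 and H7 on C7.

Path 1 is `CC(=O)O[CH2:5][CH2:7][Se@:6](C)=[O:9]>>CC(=O)O[CH:5]=[CH2:7].C[Se:6][OH:9]`. Here the oxygen on selenium reaches across to the ester-bearing carbon. H5-O9 forms, H5-C5 breaks and C7-Se6 breaks. C5-C7 rises to a double bond, and Se6-O9 drops to a single bond. The reacting atoms H5, C5, C7, Se6 and O9 make a ring of five. The products are `C=COC(C)=O` and `C[Se]O`.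

Path 2 is `C[Se@](=O)[CH2:7][CH2:5][O:8][C:4](C)=[O:1]>>C[C:4]([OH:1])=[O:8].C[Se@](=O)[CH:7]=[CH2:5]`. Now the carbonyl oxygen of the ester reaches for the hydrogen on the selenium-bearing carbon. H7-O1 forms, H7-C7 breaks and C5-O8 breaks. C7-C5 rises to a double bond, O8-C4 rises to a double bond, and C4-O1 drops to a single bond. The reacting atoms H7, C7, C5, O8, C4 and O1 make a ring of six. The products are `CC(=O)O` and `C=C[Se@](C)=O`.

So the same two carbons become doubly bonded on both exits. Path 1 keeps the ester group on the new double bond, and path 2 keeps the selenoxide group on it.

The forecaster reasoned that O9 would be a strong base and that C7-Se6 would be long and weak. It expected the ring of five atoms to be reached without much trouble. For path 2 the forecaster thought that a strong carbon-oxygen single bond would have to break with a weakly basic oxygen taking the proton. It reasoned that the selenoxide group would acidify H7 but would do little for the positive character developing at C5. The forecaster expected that path 1 would have the lower barrier, and it guessed a figure for the gap between the two.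

What follows is electronic energy at ωB97M-V/def2-TZVP on geometries from B3LYP-D3(BJ)/def2-SVP in the gas phase wherever nothing else is named, with each barrier counted from the reactant at its lowest located minimum. The blind forecast that path 1 would have the lower barrier holds: the barrier in electronic energy above the reactant at its lowest located minimum at ωB97M-V/def2-TZVP//B3LYP-D3(BJ)/def2-SVP in the gas phase on path 2, 48.2 kcal/mol, is higher than that on path 1, 31.5 kcal/mol. On the size of the split, the blind forecast of 22.0 kcal/mol for the gap by which path 1 would lie below the other, both barriers taken in electronic energy above the reactant at its lowest located minimum at ωB97M-V/def2-TZVP//B3LYP-D3(BJ)/def2-SVP in the gas phase, came out 5.3 kcal/mol too large.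

Path 1 is favoured over path 2, of the paths computed, and the barrier in electronic energy above the reactant at its lowest located minimum at ωB97M-V/def2-TZVP//B3LYP-D3(BJ)/def2-SVP in the gas phase of path 2 lies 16.7 kcal/mol above that of path 1.

Now the two saddle points, bond by bond. The bond orders are of Wiberg's kind, in the IAO basis, at B3LYP-D3(BJ)/def2-SVP.

Starting with the ring of five atoms, H5-O9 has made 49% of its change in bond order at the transition state of path 1, and H5-C5 has made 49% of its change in bond order. H5-C5 and H5-O9 are about equally far along at the transition state of path 1. On the selenium side of that ring, C7-Se6 has made 41% of its change in bond order at the transition state of path 1. Across the three bonds, on average the three forming and breaking bonds stand at 47% of their change in bond order.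

In the ring of six atoms, H7-O1 has made 53% of its change in bond order at the transition state of path 2, and H7-C7 has made 56% of its change in bond order. At the transition state of path 2, H7-C7 and H7-O1 are about equally far along. On the ester side of that ring, C5-O8 has made 51% of its change in bond order at the transition state of path 2. Across its three bonds, on average the three forming and breaking bonds stand at 53% of their change in bond order.

Setting the two rings side by side, the mean share of their change in bond order that the three forming and breaking bonds have made at the transition state of path 2, 53%, is larger than that at the transition state of path 1, 47%. The transition state is central in both paths. For the balance among the bonds, the synchronicity at the transition state of path 1, 0.94, and that at the transition state of path 2, 0.97, are about the same.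

For the two sides as separate molecules, the reaction energy in electronic energy between the separate, relaxed molecules of the two sides at ωB97M-V/def2-TZVP//B3LYP-D3(BJ)/def2-SVP in the gas phase on path 1, 2.7 kcal/mol, is lower than that on path 2, 19.5 kcal/mol.

To set beside the opening pair of barriers, the barrier in electronic energy above the reactant at its lowest located minimum at B3LYP-D3(BJ)/def2-SVP in the gas phase on path 1, 22.3 kcal/mol, is lower than that on path 2, 44.3 kcal/mol.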